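`Fc1cccc([C:7]#[N+:1][O-:8])c1.C[C:4]#[C:3]CO>>C[c:4]1[c:7](-c2cccc(F)c2)[n:1][o:8][c:3]1CO`

`Fc1cccc([C:7]#[N+:1][O-:8])c1.C[C:4]#[C:3]Br>>C[c:4]1[c:7](-c2cccc(F)c2)[n:1][o:8][c:3]1Br`

The two reactions drawn here belong to one class: read from left to right, each is a 1,3-dipolar cycloaddition of a nitrile oxide to an alkyne.

The hydroxymethyl member and the bromo member share one nitrile oxide: C7 is triply bonded to N1, which carries a formal positive charge, and O8, singly bonded to N1, carries a formal negative charge. C7 also bears a phenyl ring with a fluorine in the meta position. The partner in each case is an internal alkyne with the triple bond C4-C3 and a methyl group on C4. Two bonds form in each reaction: C7-C4 forms between the nitrile oxide carbon and the methyl-bearing alkyne carbon, and O8-C3 forms between the oxygen and the other alkyne carbon. The drawing marks no bond as broken. C7-N1 and C4-C3, triple in the reactants, are double bonds of the ring in the products. The one changed group sits directly on C3, an atom of the new bond O8-C3. The hydroxymethyl member has a hydroxymethyl group there, attached through its carbon, and the bromo member has a bromine atom bonded to C3. The products are isoxazoles, five-membered rings running through O8, N1, C7, C4 and C3. Each has the fluorophenyl group on C7 and the methyl group on C4, and C3 keeps the group it bore in the alkyne.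

Which barrier is the lower is said only for gaps over 1.0 kcal/mol; the energies at both levels rest on the geometries optimised at B3LYP-D3(BJ)/def2-SVP; both members' barriers are counted from the separated molecules; electronic energy and the gas phase apply to every barrier here.

The hydroxymethyl member comes to a barrier of 17.2 kcal/mol at M06-2X/def2-TZVP, the bromo member to one of 21.7 kcal/mol; the gap is 4.5 kcal/mol, and the lower barrier is the hydroxymethyl member's.

At ωB97M-V/def2-TZVP, the hydroxymethyl member has a barrier of 13.7 kcal/mol and the bromo member one of 17.9 kcal/mol, a gap of 4.2 kcal/mol with the hydroxymethyl member as the lower.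

The hydroxymethyl member's barrier moves by -3.5 kcal/mol from M06-2X/def2-TZVP to ωB97M-V/def2-TZVP, the bromo member's by -3.8 kcal/mol; the gap between the two, counted as the bromo member's barrier less the hydroxymethyl member's, changes from +4.5 kcal/mol to +4.2 kcal/mol, by 0.3 kcal/mol.

With 343 pairs of 235 reactions of this class counted, a single barrier moves by a median of 3.1 kcal/mol, the gap of a pair by a median of 0.2 kcal/mol, signs left aside; eight of ten gaps stay within 0.5 kcal/mol; the order that is called at M06-2X/def2-TZVP, in 170 pairs, stands at ωB97M-V/def2-TZVP in 153, is turned round in none and is too close to call in 17; the class's count takes in this pair too.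

If a further pair of this class is in question, the estimate of the gap at ωB97M-V/def2-TZVP is the gap at M06-2X/def2-TZVP, to within 0.5 kcal/mol in eight cases of ten; a single barrier is another matter: its median move, 3.1 kcal/mol, is at least twice the gap's, 0.2 kcal/mol; the 0.5 kcal/mol comes from the spread of the gaps' moves and says nothing of the error of either level.

For this pair the gap's move is 0.3 kcal/mol: within the 0.5 kcal/mol that covers eight cases of ten; and the order stands: the lower barrier is the hydroxymethyl member's at M06-2X/def2-TZVP and at ωB97M-V/def2-TZVP.

How often such an estimate holds was counted on some computed cases of the class; for further cases it may hold less often.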